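At the reactant end of the path, no bond joins the two molecules, and every bond stands as drawn on the left of the reaction `C/[N+:4]([O-:2])=[CH:6]/c1ccc(Cl)cc1.N#C[C:8]#[C:1]C#N>>C[N:4]1[O:2][C:1](C#N)=[C:8](C#N)[C@H:6]1c1ccc(Cl)cc1`. As drawn, from left to right, this step is a 1,3-dipolar cycloaddition of a nitrone to an alkyne. In `C/[N+:4]([O-:2])=[CH:6]/c1ccc(Cl)cc1`, N4 carries a positive formal charge and a methyl group, O2 carries a negative formal charge, and C6 is joined to N4 by a double bond and bears a hydrogen and the chlorophenyl ring. In `N#C[C:8]#[C:1]C#N`, C8 and C1 are joined by a triple bond, and each of these two atoms bears a cyano group.

The right side of the arrow shows `C[N:4]1[O:2][C:1](C#N)=[C:8](C#N)[C@H:6]1c1ccc(Cl)cc1`, with a ring of five atoms: N4, O2, C1, C8 and C6. Reading round this ring gives the bonds that must change. Two bonds form, C6-C8 and O2-C1. C6-N4 drops to a single bond. C8-C1 is drawn as a triple bond in the alkyne and as a double bond in the ring. N4-O2 is drawn as a single bond on both sides. The methyl group, the two cyano groups and the chlorophenyl ring stand on the same atoms on both sides of the arrow, and N4 and O2 bear no formal charge in the ring. C6 ends with four single bonds: to N4, to C8, to hydrogen and to the chlorophenyl ring.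

Unless something else is named, an energy here is an electronic energy at B3LYP-D3(BJ)/def2-SVP in the gas phase, and a barrier is counted from the complex of the two partners. By bond order is meant the Wiberg bond order in the IAO basis. Where do C6, C8, O2 and C1 stand on the reactant side of the path, and at what energy? In the calculation, 2% into the stretch of the path in which the bonds change, the electronic energy at B3LYP-D3(BJ)/def2-SVP in the gas phase stands at 5.5 kcal/mol above the complex of the two partners; C6-C8 is 2.77 Å long (bond order 0.05), O2-C1 is 2.39 Å long (0.10).

Where does the transition state lie? The transition state lies at 47% of the stretch of the path in which the bonds change. How high is it? The calculation arrives at a barrier in electronic energy above the complex of the two partners at B3LYP-D3(BJ)/def2-SVP in the gas phase that comes to 13.4 kcal/mol, with a barrier in electronic energy above the complex of the two partners at ωB97M-V/def2-TZVP//B3LYP-D3(BJ)/def2-SVP in the gas phase that comes to 13.1 kcal/mol beside it. How far have the bond changes come at this saddle point? Judged by how far the bond changes have come at the transition state, 33% on average (under 40% early, over 60% late), the transition state is early; the per cent of the stretch says where it lies on the way, which is another measure. The path runs in one stage.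

Past the transition state, where do the same four atoms stand? Along the computed path, 97% into the stretch of the path in which the bonds change, the electronic energy at B3LYP-D3(BJ)/def2-SVP in the gas phase stands at 20.0 kcal/mol below the complex of the two partners; C6-C8 is 1.62 Å long (bond order 0.88), O2-C1 is 1.39 Å long (1.02). At 97% of that stretch the path is not yet at its end: the energy there lies 11.8 kcal/mol above the minimum at the product end of the path. The whole path comes with a reaction energy in electronic energy between the minima at the two ends of the path at B3LYP-D3(BJ)/def2-SVP in the gas phase that comes to -31.8 kcal/mol. B3LYP-D3(BJ)/def2-SVP puts this step's reaction energy too high: on the same geometries ωB97M-V/def2-TZVP gives -41.9 kcal/mol.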